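Which bonds have to be made and broken in `C[N+:6](C)([CH2:4][CH:9]=[CH2:1])[CH-:3][c:2]1ncco1>>C[N:6](C)[C@H:3]([CH2:1][CH:9]=[CH2:4])[c:2]1ncco1`?

As drawn, from left to right, this step is a [2,3]-sigmatropic rearrangement of an allylic sulfonium or ammonium ylide. C1-C3 has to form and C4-N6 has to break. Within the three-carbon chain, C1-C9 drops to a single bond and C9-C4 rises to a double bond.

What sits at the reacting atoms of the reactant? N6 carries a formal positive charge and four carbon substituents: two methyl groups, the allyl chain by its methylene end C4, and C3. C3 carries the formal negative charge, one hydrogen and an oxazole ring, joined at C2, the ring carbon between the ring nitrogen and the ring oxygen. The far end of the allyl chain is the terminal methylene C1.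

What is new in the product? It is a neutral tertiary amine. C3 now bears N6 and C1 and is drawn as a stereocentre, N6 keeps C3 as its only link to the chain, and C4 is now the terminal methylene.

Geometries from B3LYP-D3(BJ)/def2-SVP; on them electronic energies in the gas phase, barriers from the reactant at its lowest located minimum. The barrier of this step: 7.1 kcal/mol at B3LYP-D3(BJ)/def2-SVP; 7.0 kcal/mol at B3LYP-D3(BJ)/def2-TZVP; the move, -0.1 kcal/mol. Computed alike, 67 steps of its class show a median move of +1.5 kcal/mol; the middle eight tenths reach from -0.1 kcal/mol to +2.3 kcal/mol: this step lies at the lower edge of that span. Here the allowance outweighs the class's median move, +1.5 kcal/mol; for a next step computed alike expect the barrier at B3LYP-D3(BJ)/def2-TZVP within 1.6 kcal/mol of its barrier at B3LYP-D3(BJ)/def2-SVP plus the class's median: for eight of ten or more of the counted steps the allowance was enough. Before anything is added, this step's two barriers stand 0.1 kcal/mol apart; adding the median gives 8.6 kcal/mol and leaves 1.6 kcal/mol: within the allowance; on this step the median added makes the miss larger, not smaller. This step is one of the 67 steps counted.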